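The forecaster thought about one thing on seeing the two structures: which of their ends should meet. The step as drawn is `N#CC/[CH:3]=[S+:8]/[O-:2].C[C:4]#[C:5]c1ccoc1>>C[C:4]1=[C:5](c2ccoc2)[O:2][S:8][C@H:3]1CC#N`. The step drawn here, read from left to right, is a 1,3-dipolar cycloaddition of a sulfine (a thiocarbonyl oxide) to an alkyne. Partner A is `N#CC/[CH:3]=[S+:8]/[O-:2]`, which bears O2, C3 and S8, and partner B is `C[C:4]#[C:5]c1ccoc1`, which bears C4 and C5. Partner A has S8 between C3 and O2, with a positive charge drawn on sulfur and a negative charge on oxygen, and a cyanomethyl group stands on C3. Partner B has a triple bond between C4 and C5, with a methyl group on C4 and a furyl ring on C5. The product is a five-membered ring of O2, S8, C3, C4 and C5, in which C3-C4 and O2-C5 are the two new bonds. C3-S8 drops to a single bond, and C4-C5 goes from a triple to a double bond.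

The forecaster reasoned that the furyl ring should push density into the triple bond and build up the largest occupied-orbital coefficient on C4. It assumed that the methyl group on C4 would add a weak donation of its own. It thought that the cyano group would withdraw density through the methylene, which should make C3 the more electrophilic end of partner A. The forecaster judged O2 to be the more charged end, less under orbital control, but mistook it for the softer end, when it is the harder one. The match of C3 with C4 should then bring that bond on ahead, and O2-C5 should lag behind it. The forecaster expected C3-C4 to be the tighter contact at the transition state, and it expected O2-C5 to be appreciably longer. The forecaster reasoned that an alkyne should cost energy because both its substituents must bend out of line. It mistakenly expected partner A to lose conjugation with its cyanomethyl arm, though the saturated methylene leaves no such conjugation to lose, and it weighed these two costs in its barrier above the complex. The forecaster pictured one bond advanced and the other only beginning, and it judged the transition state to be central.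

In the calculation, the path has a single stage. The optimised transition state has a C3-C4 distance of 2.19 Å at the transition state. The forecast of 2.15 Å for C3-C4 came out 0.04 Å too short, which counts as a hit. The other forming bond stands at an O2-C5 distance of 2.28 Å. The forecast of 2.40 Å for O2-C5 came out 0.12 Å too long, which counts as a hit. The finished ring has a C3-C4 distance of 1.51 Å at the product end of the path and an O2-C5 distance of 1.37 Å.

The height of the step is the next question. Barriers are counted from the complex of the two partners; unless something else is named they are given in electronic energy, in the gas phase, at ωB97M-V/def2-TZVP//B3LYP-D3(BJ)/def2-SVP. The climb comes out as a 27.0 kcal/mol barrier in electronic energy above the complex of the two partners at ωB97M-V/def2-TZVP//B3LYP-D3(BJ)/def2-SVP in the gas phase. The blind forecast of 20.0 kcal/mol for the barrier in electronic energy above the complex of the two partners at ωB97M-V/def2-TZVP//B3LYP-D3(BJ)/def2-SVP in the gas phase came out 7.0 kcal/mol too low. The same path ends with a -49.2 kcal/mol reaction energy in electronic energy between the minima at the two ends of the path at ωB97M-V/def2-TZVP//B3LYP-D3(BJ)/def2-SVP in the gas phase.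

Turning to the frontier orbitals, the calculation places the HOMO of partner B at -6.1 eV at B3LYP-D3(BJ)/def2-SVP and the LUMO of partner A at -2.7 eV at B3LYP-D3(BJ)/def2-SVP. The gap from the HOMO of partner A to the LUMO of partner B at B3LYP-D3(BJ)/def2-SVP, 7.2 eV, is larger than the gap from the HOMO of partner B to the LUMO of partner A at B3LYP-D3(BJ)/def2-SVP, 3.3 eV. For what comes next, by bond order is meant the Wiberg bond order in the IAO basis, by charge the IAO charge, at B3LYP-D3(BJ)/def2-SVP. Between the partners, partner B has given up 0.09 e of charge at the transition state, and partner A has taken up 0.09 e of charge at the transition state. The carbon ends show a charge of -0.40 e on C3 at the reactant end of the path and a charge of -0.29 e on C3 at the transition state. Beside them stand a charge of -0.06 e on C5 at the reactant end of the path and a charge of 0.03 e on C5 at the transition state.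

The forming bonds carry a bond order of 0.36 for C3-C4 and a bond order of 0.24 for O2-C5. Three further bonds carry a bond order of 1.32 for C3-S8, a bond order of 2.36 for C4-C5 and a bond order of 1.18 for S8-O2. C3-C4 has covered 36% of the way to its product bond order, and O2-C5 has covered 23% of the way to its product bond order. The two forming bonds have made 29% of their change in bond order on average. The blind forecast that the transition state would be central does not hold: the transition state is early.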